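Which groups sit on the reacting atoms of `CO[B:9](OC)[C@H:5]1[CH:8]=[CH:2][CH:1]=[C:7]1c1ccncc1>>CO[B:9](OC)[C@@:7]1(c2ccncc2)[CH:5]=[CH:8][CH:2]=[CH:1]1`? Boron B9 carries two methoxy groups and is bonded to the ring carbon C5. The neighbouring ring carbon C7 carries a pyridine ring, joined through the carbon opposite the pyridine nitrogen.

As drawn, from left to right, this step is a [1,5]-sigmatropic shift of a boryl group around a cyclopentadiene ring.

What is each ring carbon in the reactant? The reactant `CO[B:9](OC)[C@H:5]1[CH:8]=[CH:2][CH:1]=[C:7]1c1ccncc1` is a cyclopentadiene: a five-membered carbon ring with two double bonds. C5 is its saturated member, bearing one hydrogen and the boron, and it is bonded to C7 and C8. C7 bears no hydrogen and is double-bonded to C1. The other double bond joins C2 and C8, and C1, C2 and C8 each bear one hydrogen. A single bond joins C1 to C2.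

Which bonds change? B9-C5 breaks and B9-C7 forms, so the boron ends up on the neighbouring ring carbon. C5-C8 rises to a double bond, and C1-C2 rises to a double bond. C7-C1 drops to a single bond, and C2-C8 drops to a single bond.

What is new in the product? In `CO[B:9](OC)[C:7]1(c2ccncc2)[CH:5]=[CH:8][CH:2]=[CH:1]1` the saturated ring carbon is C7, which bears both the boron and the pyridine ring. C5 is now a doubly bonded ring carbon whose one substituent is its hydrogen.

On geometries from B3LYP-D3(BJ)/def2-SVP throughout: electronic energies in the gas phase, with barriers from the reactant at its lowest located minimum.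

-1.7 kcal/mol: by so much this step's barrier moves from B3LYP-D3(BJ)/def2-SVP, 21.9 kcal/mol, to ωB97M-V/def2-TZVP, 20.2 kcal/mol.

For that change the class's median is -1.1 kcal/mol over 61 steps computed alike; eight of ten lie between -2.2 kcal/mol and -0.4 kcal/mol; this step lies inside that span.

For a next step computed alike expect the barrier at ωB97M-V/def2-TZVP within 1.1 kcal/mol of its barrier at B3LYP-D3(BJ)/def2-SVP plus the class's median: eight of ten or more of the counted steps lay inside.

If nothing is added, this step's barrier at B3LYP-D3(BJ)/def2-SVP is 1.7 kcal/mol off the one at ωB97M-V/def2-TZVP; with the median added the sum reads 20.8 kcal/mol and misses by 0.6 kcal/mol: within the allowance.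

The 61 steps counted include this step.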